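`COC(=O)OC[C:3]#[CH:1].C[S:5][OH:4]`

How does this terminal alkyne take up the sulfenic acid, and what can we say about the barrier of that step?

The reacting carbons are the two ends of a terminal triple bond, with a hydrogen on C1 and a methylene group on C3, and in the partner the sulfur S5 holds a methyl group and the hydroxyl oxygen O4: `COC(=O)OC[C:3]#[CH:1].C[S:5][OH:4]>>COC(=O)OC/[CH:3]=[CH:1]/[S@:5](C)=[O:4]`.

The step drawn here, read from left to right, is a syn addition of a sulfenic acid to an alkyne over five centres, giving the vinyl sulfoxide.

The methylene group on C3 carries the oxygen of a methyl carbonate, and H4 is the hydrogen on O4 of the methanesulfenic acid. Two bonds form and one breaks. C1-S5 forms, joining the terminal carbon to sulfur. H4 passes from O4 to C3: O4-H4 breaks and C3-H4 forms. S5-O4 goes from a single to a double bond, and C3-C1, a triple bond in the alkyne, is a double bond in the product. There, C1 bears S5 and its own hydrogen, and C3 bears the former H4 and the methylene group. The double bond is drawn with the methylene group and S5 on opposite sides. S5 is now the sulfoxide sulfur, drawn with a defined configuration.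

As its zero a barrier has the separated molecules; the structures are the gas-phase ones throughout, and a solvent model is laid on them in single-point calculations; the level is B3LYP-D3(BJ)/def2-SVP throughout, and the kind of energy is electronic.

From the gas phase to a conductor-like polarizable continuum model of toluene this step's barrier goes from 5.3 kcal/mol to 7.3 kcal/mol, and the shift is +2.0 kcal/mol.

In the class as counted, 338 steps, the shifts centre on a median of +1.8 kcal/mol, with eight of ten inside +1.4 kcal/mol to +2.1 kcal/mol; this step, itself counted, lies within that span.

If a further step of this class is in question, the barrier in the gas phase plus 1.8 kcal/mol serves as the estimate of the one in the conductor-like model of toluene, the margin being 0.4 kcal/mol, the span's greatest distance from the median; the margin is on the shift alone, not on how true the continuum model is.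

With this step's own numbers the rule reads 5.3 kcal/mol plus 1.8 kcal/mol, or 7.1 kcal/mol; the calculation in the conductor-like model of toluene gives 7.3 kcal/mol, so that 0.2 kcal/mol lies between the two, inside the margin; with nothing added the gap would be 2.0 kcal/mol.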